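`O=[C:9]=[C:8](Cl)Cl.CC(C)(C)OC[C:7]#[CH:2]`

Start with what sits on the reacting carbons. In the ketene, C8 carries two chlorines and C9 carries the oxygen. In the alkyne, C2 is the end carbon with its hydrogen, and C7 carries a methylene group whose oxygen bears a tert-butyl group. The reaction as drawn is `O=[C:9]=[C:8](Cl)Cl.CC(C)(C)OC[C:7]#[CH:2]>>CC(C)(C)OC[C:7]1=[CH:2][C:8](Cl)(Cl)[C:9]1=O`.

As drawn, from left to right, this step is a [2+2] cycloaddition of a ketene with an alkyne to a cyclobutenone.

Reading the drawing, C8-C2 forms and C9-C7 forms. C8-C9 drops to a single bond, and C2-C7 drops from a triple to a double bond. The product has a ring of four carbons, with the carbonyl oxygen on C9 and both chlorines still on C8.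

The saddle point and the minima on both sides were optimised at B3LYP-D3(BJ)/def2-SVP, and every other level here is a single point on those geometries. A chemist planning around a barrier has plain questions. How high is this barrier at each level? How much energy separates the two sides at each level? And how far does each level sit from the one that gave the geometries?

For the energies, here the level is B3LYP-D3(BJ)/def2-SVP in the gas phase, energies are told in electronic energy and a barrier is measured from the separated molecules, save where something else is named. The step starts out with a barrier that comes to 9.8 kcal/mol above the separated molecules, in electronic energy at B3LYP-D3(BJ)/def2-SVP in the gas phase. Swapping the basis set brings a barrier that comes to 13.3 kcal/mol above the separated molecules, in electronic energy at B3LYP-D3(BJ)/def2-TZVP//B3LYP-D3(BJ)/def2-SVP in the gas phase. A second functional on that same basis set comes out with a barrier that comes to 17.0 kcal/mol above the separated molecules, in electronic energy at M06-2X/def2-TZVP//B3LYP-D3(BJ)/def2-SVP in the gas phase. Back on the basis set of the geometries, a third functional has a barrier that comes to 13.8 kcal/mol above the separated molecules, in electronic energy at ωB97X-D/def2-SVP//B3LYP-D3(BJ)/def2-SVP in the gas phase.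

Now the reaction energies, in the same order. The level of the geometries has a reaction energy of -59.8 kcal/mol between the separate, relaxed molecules of the two sides, in electronic energy at B3LYP-D3(BJ)/def2-SVP in the gas phase. The swapped basis set brings a reaction energy of -53.6 kcal/mol between the separate, relaxed molecules of the two sides, in electronic energy at B3LYP-D3(BJ)/def2-TZVP//B3LYP-D3(BJ)/def2-SVP in the gas phase. The second functional comes out with a reaction energy of -54.1 kcal/mol between the separate, relaxed molecules of the two sides, in electronic energy at M06-2X/def2-TZVP//B3LYP-D3(BJ)/def2-SVP in the gas phase. The third functional has a reaction energy of -64.7 kcal/mol between the separate, relaxed molecules of the two sides, in electronic energy at ωB97X-D/def2-SVP//B3LYP-D3(BJ)/def2-SVP in the gas phase.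

That leaves the barrier differences, taken level by level. For the swapped basis set, set against B3LYP-D3(BJ)/def2-SVP, B3LYP-D3(BJ)/def2-TZVP//B3LYP-D3(BJ)/def2-SVP raises the barrier, counted from the separated molecules, by 3.5 kcal/mol; both barriers are in electronic energy in the gas phase. For the second functional, set against B3LYP-D3(BJ)/def2-SVP, M06-2X/def2-TZVP//B3LYP-D3(BJ)/def2-SVP raises the barrier, counted from the separated molecules, by 7.2 kcal/mol; both barriers are in electronic energy in the gas phase. For the third functional, set against B3LYP-D3(BJ)/def2-SVP, ωB97X-D/def2-SVP//B3LYP-D3(BJ)/def2-SVP raises the barrier, counted from the separated molecules, by 4.0 kcal/mol; both barriers are in electronic energy in the gas phase.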